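Student: In this fragmentation four atoms trade partners at once; how does the reaction run along its path, and how high is the climb?

Let us start with what the drawing shows. The reactant is `[H]/N=[CH:7]\[C@@H:6](O)[C:1](=O)[OH:2]`. C6 is the central carbon: it carries a hydroxyl group, the imine carbon C7 and the acid carbon C1. C1 bears a carbonyl oxygen and the hydroxyl oxygen O2. C7 is doubly bonded to nitrogen. The products are `O=[C:1]=[CH:6]O` and `[H]/N=[CH:7]\[OH:2]`. To get there, C7-O2 forms, C6-C7 breaks, C1-O2 breaks, and C6-C1 rises to a double bond. The atoms O2, C1, C6 and C7 make up a ring of four atoms at the transition state.

What would one expect from the structures alone? A forecaster reasoned that a four-membered ring gives poor overlap for the migrating oxygen, so that the barrier should be high. The forecaster thought that the imine carbon and the hydroxyl group on C6 would help somewhat, but that they would leave this view unchanged. On timing, the forecaster argued that the lone pair of O2 could begin to bond to C7 while C1-O2 stretches. It reasoned that the carbon-carbon bond of the backbone is strong and unpolarised, so that it should give way only once the oxygen has largely moved over. From this the forecaster concluded that the path would run in two recognisable stages through one saddle point. The forecaster judged that the products are high in energy, and it guessed a central transition state.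

Now we walk the path. Two conventions are needed beforehand. For the energies, barriers are counted from the minimum at the reactant end of the path; unless something else is named they are given in electronic energy, in the gas phase, at B3LYP-D3(BJ)/def2-SVP. For the bonds, by bond order is meant the Wiberg bond order in the IAO basis, by charge the IAO charge.

Look at the three ring bonds that are made or lost, at a point in the opening part of the stretch. The calculation gives this: 25% into the stretch of the path in which the bonds change, the electronic energy at B3LYP-D3(BJ)/def2-SVP in the gas phase stands at 53.6 kcal/mol above the minimum at the reactant end of the path; C7-O2 is 2.09 Å long (bond order 0.10), C6-C7 is 2.03 Å long (0.66), C1-O2 is 1.39 Å long (0.96).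

Next, where is the top? According to the calculation, the transition state comes at 52% of the stretch of the path in which the bonds change. On its position, the blind forecast that the transition state would be central holds: judged by how far the bond changes have come, the transition state is central. Among the bonds there, at the transition state, C6-C7 is further along than C7-O2, and at the transition state, C6-C7 is further along than C1-O2.

How far along the stretch does each bond reach its midpoint? The calculation finds that C6-C7 is half changed at 39% of the stretch of the path in which the bonds change. For the new bond to oxygen, C7-O2 is half changed at 53% of that stretch. For the acid bond, C1-O2 is half changed at 57% of that stretch. On the sequence, the blind forecast that C7-O2 would change before C6-C7 along the path has the numbers leaning against it: they put C6-C7 ahead, though not by enough on every measure for a firm call. On the shape of the path, the forecast that the path would run in two stages does not hold: the path runs in one stage.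

Now look at the same three distances at the product end of the stretch, where the two fragments are set up. The calculation gives that 99% into the stretch of the path in which the bonds change, the electronic energy at B3LYP-D3(BJ)/def2-SVP in the gas phase stands at 49.1 kcal/mol above the minimum at the reactant end of the path; C7-O2 is 1.38 Å long (bond order 1.00), C6-C7 is 2.75 Å long (0.02), C1-O2 is 2.28 Å long (0.08).

That leaves your question about the height. For the climb the calculation gives a barrier of 80.4 kcal/mol in electronic energy above the minimum at the reactant end of the path at B3LYP-D3(BJ)/def2-SVP in the gas phase. On the same geometries, the second level gives a barrier of 84.9 kcal/mol in electronic energy above the minimum at the reactant end of the path at ωB97M-V/def2-TZVP//B3LYP-D3(BJ)/def2-SVP in the gas phase. As for the height, the blind forecast of 60.0 kcal/mol for the barrier in electronic energy above the minimum at the reactant end of the path at B3LYP-D3(BJ)/def2-SVP in the gas phase came out 20.4 kcal/mol too low.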